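`[O:9]=[CH2:6].O[NH:1][NH2:4]`

Two bonds have to form and two have to break. C6-H1 and O9-H4 are the new bonds; H1-N1 and H4-N4 are lost. Two hydrogens pass between the molecules `[NH2:4][NH:1]O` and `[CH2:6]=[O:9]`: H1 goes from N1 to C6, and H4 goes from N4 to O9.

What becomes of the atoms left behind? C6-O9 drops to a single bond, and N1-N4 rises to a double bond. Each nitrogen keeps one group of its own: N1 its hydroxyl group, N4 its remaining hydrogen. C6 ends up with three hydrogens and O9 with one, and the products are `CO` and `[H]/N=N/O`.

Which atoms take part at the saddle point? There the reacting atoms form a ring of six atoms: C6, H1, N1, N4, H4 and O9.

Where do the structures come from? The saddle point and the minima on both sides were optimised at B3LYP-D3(BJ)/def2-SVP. Every other level here is a single point on those geometries. This leaves two questions open. What does each of the other levels do to the barrier, and how high is the barrier at each level?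

For the energies, barriers are counted from the separated molecules; unless something else is named they are given in electronic energy, in the gas phase, at B3LYP-D3(BJ)/def2-SVP.

Take the single-point levels in turn. Set against B3LYP-D3(BJ)/def2-SVP, M06-2X/def2-TZVP//B3LYP-D3(BJ)/def2-SVP raises the barrier, counted from the separated molecules, by 10.0 kcal/mol, both in electronic energy in the gas phase.

The second single point uses the same structures. Set against B3LYP-D3(BJ)/def2-SVP, ωB97M-V/def2-TZVP//B3LYP-D3(BJ)/def2-SVP raises the barrier, counted from the separated molecules, by 11.7 kcal/mol, both in electronic energy in the gas phase.

How high, then, are the barriers themselves? In the calculation, keeping the structures of the saddle point and of the minima on both sides as B3LYP-D3(BJ)/def2-SVP gave them, the barrier in electronic energy above the separated molecules in the gas phase is 20.9 kcal/mol at B3LYP-D3(BJ)/def2-SVP, 31.0 kcal/mol at M06-2X/def2-TZVP and 32.6 kcal/mol at ωB97M-V/def2-TZVP.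

What separates the two sides of the step once the molecules stand apart? The level of the geometries comes with a -11.4 kcal/mol reaction energy in electronic energy between the separate, relaxed molecules of the two sides at B3LYP-D3(BJ)/def2-SVP in the gas phase. Next comes a -12.0 kcal/mol reaction energy in electronic energy between the separate, relaxed molecules of the two sides at M06-2X/def2-TZVP//B3LYP-D3(BJ)/def2-SVP in the gas phase. The third level yields a -11.4 kcal/mol reaction energy in electronic energy between the separate, relaxed molecules of the two sides at ωB97M-V/def2-TZVP//B3LYP-D3(BJ)/def2-SVP in the gas phase.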